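`O=[S@:7]1[CH2:5][C:2](Oc2ccccc2)=[CH:6][CH2:1][O:3]1>>O=[S:7]=[O:3].c1ccc(O[C:2](=[CH2:5])[CH:6]=[CH2:1])cc1`

`O=[S@@:7]1[CH2:5][CH:2]=[CH:6][CH2:1][O:3]1>>O=[S:7]=[O:3].[CH2:5]=[CH:2][CH:6]=[CH2:1]`

The two reactions shown share their class: either one, taken from left to right as drawn, is a retro-hetero-Diels-Alder loss of sulfur dioxide from a sultine to a diene.

The one change between the two structures stands on C2: the phenoxy member carries a phenoxy group there, the hydrogen member a hydrogen atom. On the left-hand side of each reaction stands one molecule, a ring of six atoms running S7, O3, C1, C6, C2, C5 and back to S7, with a further oxygen on sulfur and a double bond between C2 and C6. On the right-hand side stand two molecules: sulfur dioxide, made of S7, O3 and that further oxygen, and an open chain of four carbons, C5, C2, C6, C1. Two bonds of the ring are gone: C5-S7 breaks and C1-O3 breaks, in both reactions alike. C5-C2 rises to a double bond, C6-C1 rises to a double bond and O3-S7 rises to a double bond, while C2-C6 drops to a single bond. The phenoxy group is bonded through its oxygen to C2 on both sides. C2 is an atom whose bonds change: it is one end of C5-C2 and of C2-C6, and it stands next to C5, whose bond to sulfur breaks. On the right-hand side the group sits on an inner carbon of the diene, the carbon that carries the methylene end C5. The hydrogen member has its hydrogen atom at that same position on each side.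

Two reaction energies within 1.0 kcal/mol of each other are too close to call; otherwise the more negative one is named as the lower; structures are not part of the comparison: reactants and products are those optimised at B3LYP-D3(BJ)/def2-SVP for both levels; only the level changes; the reaction energies stay electronic and in the gas phase; right-hand side less left-hand side, taken between the separate, relaxed molecules of the two sides: that is either member's reaction energy.

At B3LYP/def2-SVP the phenoxy member shows a reaction energy of 9.2 kcal/mol, the hydrogen member one of 8.2 kcal/mol; the two differ by 1.0 kcal/mol: too close to call.

The phenoxy member's reaction energy at B3LYP-D3(BJ)/def2-SVP amounts to 16.7 kcal/mol, the hydrogen member's to 14.4 kcal/mol: a difference of 2.3 kcal/mol, and the hydrogen member lies lower.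

The difference, the hydrogen member's reaction energy less the phenoxy member's, is what a formal exchange would cost or give: the hydrogen member's reaction forwards together with the phenoxy member's backwards.

On going from B3LYP/def2-SVP to B3LYP-D3(BJ)/def2-SVP the reaction energy of the phenoxy member shifts by +7.5 kcal/mol, the one of the hydrogen member by +6.2 kcal/mol; the difference reads -1.0 kcal/mol at B3LYP/def2-SVP and -2.3 kcal/mol at B3LYP-D3(BJ)/def2-SVP and so changes by 1.3 kcal/mol.

From 266 reactions of this class 306 pairs were formed and counted: signs aside, the median is 7.6 kcal/mol for a reaction energy's shift and 0.2 kcal/mol for a difference's change, and 0.7 kcal/mol bounds the change in eight pairs out of ten; a lower member is named at B3LYP/def2-SVP in 151 pairs; at B3LYP-D3(BJ)/def2-SVP that member stays lower in 142, gives way in none, and the call is too close in 9; this pair was itself counted for the class.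

For one more pair from the class, take the difference as it stands at B3LYP/def2-SVP and use that value at B3LYP-D3(BJ)/def2-SVP: eight pairs out of ten stay within 0.7 kcal/mol; the ranking is kept in 142 of 151 ranked pairs; a difference changes by 0.2 kcal/mol in the median, a reaction energy on its own shifts by 7.6 kcal/mol: at least twice as much; the counts compare one setting with the other and give no verdict on either level.

Held against that rule, this pair's difference changes by 1.3 kcal/mol, outside the rule's 0.7 kcal/mol; the call is too close at B3LYP/def2-SVP; at B3LYP-D3(BJ)/def2-SVP the lower reaction energy belongs to the hydrogen member.

How often such an estimate holds was counted on some computed cases of the class; for further cases it may hold less often.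

A basis as small as def2-SVP describes oxidised sulfur poorly. B3LYP-D3(BJ)/def2-SVP puts the reaction energies too high: on the same geometries ωB97M-V/def2-TZVP gives +9.5 kcal/mol for the phenoxy member and +8.8 kcal/mol for the hydrogen member. By those values the two reaction energies are too close to rank.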